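A: The forecaster could see the drawn structures, `C=[CH:1][CH:8](N)/[C:2](C)=[CH:6]\[NH2:4]` on one side, `[H]/N=C/C(C)=C/N` and `C=C` on the other, the bonds that change, the method and the medium. It could see no energy and no geometry.

B: What do the structures say by themselves?

A: H4 sits on N4 and ends up on C1. C1-H4 forms, N4-H4 breaks, and C8-C1 breaks. The vinyl group on C8 leaves with H4 as the second product. C6-N4 rises to a double bond, C6-C2 drops to a single bond, C2-C8 rises to a double bond. The reacting atoms close a ring of six atoms at the saddle point.

B: How did the forecaster argue toward a barrier?

A: The forecaster reasoned that the amino group on C8 should support the double bond developing next to it. It thought the conjugated product would add driving force. The forecaster judged that hydrogen should be cheaper to hand over from nitrogen than from carbon. Against that, it reasoned that a strong carbon-carbon single bond would have to be given up. The forecaster concluded that these helpers would trim the cost of a purely hydrocarbon version of this fragmentation noticeably but not dramatically.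

B: And the geometry?

A: The forecaster pictured the bond from nitrogen to H4 as stretched well past its resting length, and it expected the new bond from carbon to H4 to be still forming. It expected the hydrogen transfer to run on while the carbon-carbon cleavage would trail. The forecaster concluded that the transition state should lean to neither side.

B: Then the geometry. Where is H4 at the saddle point?

A: The optimised structure has C1-H4 at 1.47 Å at the transition state; the forecast of 1.45 Å for C1-H4 was 0.02 Å too short, which counts as a hit.

B: What about its old partner?

A: There the calculation finds N4-H4 at 1.22 Å, against N4-H4 at 1.02 Å at the reactant end of the path. The blind forecast of 1.25 Å for N4-H4 at the transition state was 0.03 Å too long, which counts as a hit.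

B: And the carbon-carbon bond?

A: The computed values are C8-C1 at 1.52 Å at the reactant end of the path and C8-C1 at 2.24 Å at the transition state.

B: How far has each bond come?

A: A convention to begin with: charges are IAO charges and bond orders are Wiberg bond orders in the IAO basis, at B3LYP-D3(BJ)/def2-SVP. By that count, C1-H4 has made 40% of its change in bond order at the transition state, and N4-H4 has made 42% of its change in bond order. For the third bond, C8-C1 has made 66% of its change in bond order. So the forecaster's guess that the carbon-carbon cleavage would trail the hydrogen transfer does not hold. In the calculation, the three forming and breaking bonds have made 49% of their change in bond order on average.

B: Where on the path does that place the saddle point?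

A: On its position, the blind forecast that the transition state would be central holds: this is a central transition state.

B: Now the energy. Under which convention?

A: Here what follows is electronic energy at ωB97M-V/def2-TZVP on geometries from B3LYP-D3(BJ)/def2-SVP in the gas phase wherever nothing else is named, with each barrier counted from the minimum at the reactant end of the path. The climb comes out as a barrier of 53.3 kcal/mol in electronic energy above the minimum at the reactant end of the path at ωB97M-V/def2-TZVP//B3LYP-D3(BJ)/def2-SVP in the gas phase.

B: How does that compare?

A: The blind forecast of 38.0 kcal/mol for the barrier in electronic energy above the minimum at the reactant end of the path at ωB97M-V/def2-TZVP//B3LYP-D3(BJ)/def2-SVP in the gas phase was 15.3 kcal/mol too low.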